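A: Here are the groups on the reacting atoms, as drawn: `COc1ccc(C[C@]2([OH:9])CCC[C@@H]3CCCC[C@@H]32)cc1.CN(C)c1cc[n+:4]([C:8](C)=O)cc1.CC(=O)[O-:7]>>COc1ccc(C[C@]2([O:9][C:8](C)=O)CCC[C@@H]3CCCC[C@@H]32)cc1.CC(=O)[OH:7].CN(C)c1cc[n:4]cc1`. O9 carries H9 and sits on a tertiary carbon of the substrate. That carbon also bears a methoxybenzyl group and lies in one of two fused six-membered rings.

B: And the acetyl dimethylaminopyridinium?

A: C8 carries a methyl group, a carbonyl oxygen and N4. N4 is the ring nitrogen with the formal positive charge, and a dimethylamino group stands opposite it on the ring. O7 is an oxygen of the acetate, with the formal negative charge.

B: Which bonds change?

A: O9-C8 and H9-O7 form. C8-N4 and O9-H9 break. As drawn, the step is an acyl transfer from an acyl pyridinium ion to an alcohol, with a carboxylate taking the proton.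

B: What would one expect from the structures?

A: The forecaster saw the structures, the bonds that change, the method and what was asked, and no number. It expected a tightly bound ion pair in the gas phase. It reasoned that the charges would stay close together at the saddle point. It expected the electrostatic attraction to be largely retained there. The system should have to pay for distorting the partners.

B: And the groups around the reacting atoms?

A: The forecaster thought the tertiary carbinol centre would hinder the approach of O9 to C8. It thought the dimethylamino group would make the pyridinium a less eager electrophile and a poorer leaving group. From this the forecaster inferred a height for the barrier.

B: And the proton?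

A: The forecaster reasoned that a free alkoxide would be very unfavourable in the gas phase. It argued that the forming bond from O9 to C8 would acidify the hydroxyl group. It reasoned that O9 would become a good nucleophile only once H9 had moved toward O7. It concluded that H9 should lie past the midpoint toward O7. It guessed a length for H9-O7 and another for O9-H9.

B: What does the transition state show?

A: The optimised structure has an O9-C8 distance of 1.84 Å and H9-O7 at 1.11 Å and C8-N4 at 1.56 Å and O9-H9 at 1.34 Å at the transition state. The guess of 1.13 Å for H9-O7 is 0.02 Å longer than the calculated value. On the other bond to the proton, the forecast of 1.30 Å for O9-H9 is 0.04 Å shorter than the calculated value.

B: What do those lengths stand beside?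

A: On one side stand O9-H9 at 0.99 Å in the path's first minimum and C8-N4 at 1.46 Å at the reactant end. The other side has H9-O7 of length 0.98 Å at the path's end and O9-C8 at 1.36 Å at the product end of the path. The Wiberg bond orders are those of GFN2-xTB. The transition state has O9-C8 with a bond order of 0.45 at the transition state and C8-N4 with a bond order of 0.77. Around H9 it has H9-O7 with a bond order of 0.56 and O9-H9 with a bond order of 0.26.

B: What is the barrier?

A: Both geometries and energies were computed with OrbMol v2, a neural network potential. The potential aims to copy ωB97M-V with def2-TZVPD. A small network taught on similar steps at the potential's target DFT level corrected the electronic energies. On the energies, barriers count from the minimum at the start of the path, in gas-phase electronic energy; at the start of the path the molecules form one complex. The calculation returns a 14.1 kcal/mol barrier. The blind forecast of 13.0 kcal/mol for the barrier lies 1.1 kcal/mol under the calculated value. The start is one located arrangement of the partners, in one conformer, which need not be the lowest.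

B: Where does the step finish?

A: It closes with a reaction energy of -10.3 kcal/mol between the two end minima, where the products lie together as one complex. The electronic energies contain no zero-point energy, and a hydrogen moves in this step. At the end of this path the pyridine has left the carbon; a shallow tetrahedral adduct on the way is not ruled out at the reference level.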